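Forecast first, calculation after. On seeing the structures the forecaster thought of a ring-forming addition across the carbon-carbon double bond of the ketene that would never finish as a ring. The two molecules are `[C-:1]#[N+:2][NH:5]N` and `[CH2:9]=[C:6]=[O:8]`, and the product is `[N:2]#[C:1][CH2:9][C:6](=[O:8])[NH:5]N`. Read off the drawing: C9-C1 forms, N5-C6 forms, and N5-N2 breaks, which leaves a cyano group at C1 and an amide carbonyl at C6. The reacting atoms C1, N2, N5, C6 and C9 make up a ring of five atoms at the saddle point.

The forecaster reasoned that C1 would be the nucleophilic end of the isocyanide. It mistook C9 for the electrophilic site, which in a ketene is the central carbon C6, wrongly supposing that the negative charge left behind by attack at C9 would spread from C6 onto O8. The forecaster therefore expected the carbon-carbon contact to be the tighter of the two new ones at the saddle point. The nitrogen-carbon contact was expected to be the longer one, because the forecaster wrongly thought C6 would turn electrophilic only once the carbon-carbon bond had started to grow, whereas C6 is electrophilic from the start. On the position of the saddle point, the forecaster argued that a new nitrile, a new amide and the loss of a weak nitrogen-nitrogen link should release a lot of energy, so the transition state should come early. For the height, the forecaster judged that a ketene meeting a nucleophilic isocyanide should be an easy pair, and it thought the reorganisation of three bonds in one motion would add something on top of a plain addition.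

Now the calculation. Names for later use: partner A is `[C-:1]#[N+:2][NH:5]N`, which bears C1, N2 and N5, and partner B is `[CH2:9]=[C:6]=[O:8]`, which bears C6, O8 and C9. The path runs in one stage.

Geometry of the saddle point comes before anything else. The optimised structure has C9-C1 measuring 2.04 Å at the transition state, against C9-C1 measuring 1.46 Å at the product end of the path. The blind forecast of 2.05 Å for C9-C1 at the transition state is 0.01 Å longer than the calculated value and counts as a hit. The other new contact appears as N5-C6 measuring 1.98 Å, and it ends as N5-C6 measuring 1.36 Å at the product end of the path. For this nitrogen-carbon distance, the blind forecast of 2.30 Å for N5-C6 at the transition state is 0.32 Å longer than the calculated value. The guess that this contact would be longer than the carbon-carbon one at the saddle point did not hold. The bond that has to go starts as N5-N2 measuring 1.36 Å at the reactant end of the path and is found as N5-N2 measuring 1.42 Å at the transition state.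

How far have the bonds come? A note on terms: by bond order is meant the Wiberg bond order in the IAO basis, by charge the IAO charge, at B3LYP-D3(BJ)/def2-SVP. The bond orders show that C9-C1 has covered 45% of the way to its product bond order at the transition state and that N5-C6 has covered 31% of the way to its product bond order. For the breaking bond, N5-N2 has covered 7% of the way to its product bond order. On the sequence, along the path N5-N2 lags behind C9-C1. On average the three forming and breaking bonds stand at 28% of their change in bond order at the transition state. Where the saddle point sits on the path: the blind forecast that the transition state would be early holds: the transition state is early.

What does it cost to get there? Convention for my energies: unless something else is named, an energy here is an electronic energy at ωB97M-V/def2-TZVP on geometries from B3LYP-D3(BJ)/def2-SVP in the gas phase, and a barrier is counted from the separated molecules. Splitting the climb between the two molecules, the analysis has the electronic distortion energy of partner A at B3LYP-D3(BJ)/def2-SVP in the gas phase, 21.9 kcal/mol, is larger than that of partner B, 15.5 kcal/mol. Set against these costs is an electronic interaction energy of -18.2 kcal/mol between the two distorted partners at the transition state at B3LYP-D3(BJ)/def2-SVP in the gas phase.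

The frontier orbitals are worth a line in the notes as well: the gap from the HOMO of partner B to the LUMO of partner A at B3LYP-D3(BJ)/def2-SVP, 7.1 eV, is larger than the gap from the HOMO of partner A to the LUMO of partner B at B3LYP-D3(BJ)/def2-SVP, 6.3 eV. Charge moves between the molecules at the saddle point too, and partner B has given up 0.05 e of charge at the transition state.

The height itself depends on the functional. One of the single-point levels gives a barrier in electronic energy above the separated molecules at M06-2X/def2-TZVP//B3LYP-D3(BJ)/def2-SVP in the gas phase that comes to 25.0 kcal/mol. At the level of the geometry I note a barrier in electronic energy above the separated molecules at B3LYP-D3(BJ)/def2-SVP in the gas phase that comes to 19.3 kcal/mol. The reference value for these notes is a barrier in electronic energy above the separated molecules at ωB97M-V/def2-TZVP//B3LYP-D3(BJ)/def2-SVP in the gas phase that comes to 23.3 kcal/mol. The blind forecast of 22.0 kcal/mol for the barrier in electronic energy above the separated molecules at ωB97M-V/def2-TZVP//B3LYP-D3(BJ)/def2-SVP in the gas phase lies 1.3 kcal/mol under the calculated value and counts as a hit.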